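`FC(F)(F)[n:8]1[n:4][cH:1][n:3][n:2]1>>FC(F)(F)[N-:8][N+:4]#[CH:1].[N:3]#[N:2]`

`c1cncc(-[n:8]2[n:4][cH:1][n:3][n:2]2)c1>>c1cncc([N-:8][N+:4]#[CH:1])c1.[N:3]#[N:2]`

Taken from left to right as drawn, the one reaction is a loss of dinitrogen from a 2-substituted tetrazole to a nitrile imine and so is the other.

The single change between the two structures is the group on N8: in the trifluoromethyl member a trifluoromethyl group, bound through its carbon atom, and in the 3-pyridyl member a 3-pyridyl group, bound through a carbon atom of the pyridine ring with one ring carbon between that atom and the ring nitrogen. The left-hand side of each reaction is one molecule, whose five-membered ring holds four nitrogen atoms and one carbon atom bearing hydrogen. Around that ring the atoms run N8, N4, C1, N3, N2 and back to N8. The right-hand side of each reaction is two molecules. One is dinitrogen, made of N2 and N3; the other is an open chain of N8, N4 and C1, with a negative formal charge on N8 and a positive formal charge on N4. The bonds C1-N3 and N8-N2 are gone on the right-hand side, and the ring with them. No pair of atoms is joined there that was apart on the left-hand side. The right-hand side has two triple bonds as drawn, C1-N4 and N2-N3, each between atoms that are neighbours in the ring. N8 is an atom whose bonds change, and the varied group stands directly on it on both sides: in the ring between N2 and N4 on the left, at the end of the open chain on the right.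

The four numbers rest on the structures optimised in the gas phase; both reaction energies are defined alike: the difference between the separate, relaxed molecules of the two sides, with the left-hand side subtracted; the reaction energies compared are electronic ones, from the single level B3LYP-D3(BJ)/def2-SVP; a difference of 1.0 kcal/mol or less is too close to call; above that, the lower reaction energy is the more negative or less positive one. For the reaction energy in the gas phase the calculation returns 12.6 kcal/mol for the trifluoromethyl member and 20.4 kcal/mol for the 3-pyridyl member; the trifluoromethyl member's reaction energy is the lower of the two, by 7.8 kcal/mol. Taken in a conductor-like polarizable continuum model of toluene, the reaction energy is 12.3 kcal/mol in the trifluoromethyl member's case and 20.7 kcal/mol in the 3-pyridyl member's: a difference of 8.4 kcal/mol, and the trifluoromethyl member lies lower. The 3-pyridyl member's reaction energy less the trifluoromethyl member's equals the energy of an exchange on paper, in which the 3-pyridyl member's reaction runs forwards and the trifluoromethyl member's backwards. The trifluoromethyl member's reaction energy shifts by -0.3 kcal/mol between the gas phase and the conductor-like model of toluene; the 3-pyridyl member's shifts by +0.3 kcal/mol; the difference reads +7.8 kcal/mol in the gas phase and +8.4 kcal/mol in the conductor-like model of toluene and so changes by 0.6 kcal/mol. The count for this class covers 46 pairs built from 46 reactions: a pair's difference changes by a median of 0.3 kcal/mol, against 1.3 kcal/mol for a reaction energy alone, both as sizes; in eight pairs out of ten the change is 0.8 kcal/mol or less; ranking is possible in the gas phase for 29 pairs: in the conductor-like model of toluene the ranking comes out the same in 25, opposite in none, too close to call in 4; that count includes this pair. On a further pair from this class, carry the difference in the gas phase over unchanged; eight times out of ten the difference in the conductor-like model of toluene lies within 0.8 kcal/mol of that; of the 29 ranked pairs the ranking survives in 25; one reaction energy alone shifts by 1.3 kcal/mol in the median, at least double the 0.3 kcal/mol of a difference; the counts compare one setting with the other and give no verdict on the continuum model. Held against that rule, this pair's difference changes by 0.6 kcal/mol, within the rule's 0.8 kcal/mol; in the gas phase as in the conductor-like model of toluene, the lower reaction energy belongs to the trifluoromethyl member.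

How often such an estimate holds was counted on some computed cases of the class; for further cases it may hold less often.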